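`FC(F)(F)c1cccc(/[CH:4]=[CH:5]/[CH2:6][Si:1](F)(F)F)c1>>FC(F)(F)c1cccc([C@@H:4]([CH:5]=[CH2:6])[Si:1](F)(F)F)c1`

`CC(C)(C)/[CH:4]=[CH:5]/[CH2:6][Si:1](F)(F)F>>CC(C)(C)[C@H:4]([CH:5]=[CH2:6])[Si:1](F)(F)F`

Taken from left to right as drawn, the one reaction is a 1,3-silyl shift of an allylsilane and so is the other.

The single change between the two structures is the group on C4: an aryl ring in the 3-(trifluoromethyl)phenyl member, a tert-butyl group in the tert-butyl member. On the left-hand side of each reaction stands an allylsilane: a trifluorosilyl group, with Si1 at its centre, is bonded to the methylene carbon C6, C6 is bonded to C5, and C5 carries a double bond to C4. On the right-hand side stands an isomer of it, in which C4 carries the trifluorosilyl group, a vinyl group made up of C5 and C6, one hydrogen and the varied group; C4 is drawn there as a stereocentre. In both reactions the right-hand side has the new bond Si1-C4, and Si1-C6 is lost. C5-C4 drops to a single bond, and C6-C5 rises to a double bond. The varied group stands on C4 on both sides, on an atom whose bonds change: on an alkene carbon at the left, on the carbon bearing silicon at the right. In the 3-(trifluoromethyl)phenyl member a ring carbon is the atom joined to C4, and the trifluoromethyl group stands further off, meta to that ring carbon. In the tert-butyl member the quaternary carbon of the group is the atom joined to C4.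

The same structures, those optimised in the gas phase, are used in both media; for both members the reaction energy is taken between the reactant and the product, each at its lowest located minimum, right-hand side less left-hand side; what is compared throughout is the electronic reaction energy at B3LYP-D3(BJ)/def2-SVP; which member has the lower, that is the more negative, reaction energy is said only for differences above 1.0 kcal/mol.

In the gas phase the 3-(trifluoromethyl)phenyl member shows a reaction energy of 6.0 kcal/mol, the tert-butyl member one of 2.1 kcal/mol: the tert-butyl member is lower in reaction energy by 3.9 kcal/mol.

The reaction energies in a conductor-like polarizable continuum model of toluene are 6.5 kcal/mol (the 3-(trifluoromethyl)phenyl member) and 2.1 kcal/mol (the tert-butyl member): a difference of 4.4 kcal/mol, and the tert-butyl member lies lower.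

On paper, the tert-butyl member's reaction forwards and the 3-(trifluoromethyl)phenyl member's backwards add up to an exchange, whose energy is the tert-butyl member's reaction energy less the 3-(trifluoromethyl)phenyl member's.

The step from the gas phase to the conductor-like model of toluene changes the reaction energy of the 3-(trifluoromethyl)phenyl member by +0.5 kcal/mol and that of the tert-butyl member by 0.0 kcal/mol; the difference between the two changes by 0.5 kcal/mol, from -3.9 kcal/mol to -4.4 kcal/mol.

For this class the count runs over 241 pairs, which draw on 183 reactions: a pair's difference changes by a median of 0.1 kcal/mol, against 0.1 kcal/mol for a reaction energy alone, both as sizes; in eight pairs out of ten the change is 0.3 kcal/mol or less; a lower member is named in the gas phase in 133 pairs; in the conductor-like model of toluene that member stays lower in 127, gives way in none, and the call is too close in 6; this pair was itself counted.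

For one more pair from the class, the difference in the gas phase is kept as the estimate in the conductor-like model of toluene, with 0.3 kcal/mol either way covering eight cases out of ten; of the 133 ranked pairs the ranking survives in 127; for a single reaction energy the median shift, 0.1 kcal/mol, is not above the 0.1 kcal/mol by which a difference changes; the counts compare one setting with the other and give no verdict on the continuum model.

Held against that rule, this pair's difference changes by 0.5 kcal/mol, outside the rule's 0.3 kcal/mol; and the tert-butyl member keeps the lower reaction energy from the gas phase to the conductor-like model of toluene.

How often such an estimate holds was counted on some computed cases of the class; for further cases it may hold less often.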